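`[cH:3]1[c:4]([c:1](C)ccc1)-[n:7]1[c:6](cn([c:5]1=S)C(=O)c1cc(C)ccc1)[CH3:8]`
`[S:11](CC(Nc1c(cccc1)[N+]([O-])=O)=O)[c:10]1[n:12](-[c:16]2[cH:9]c(cc[c:17]2[CH3:15])Cl)[n:13]nn1`

The moving part is a single bond between rings: N7-C4 in `[cH:3]1[c:4]([c:1](C)ccc1)-[n:7]1[c:6](cn([c:5]1=S)C(=O)c1cc(C)ccc1)[CH3:8]`, case A, and N12-C16 in `[S:11](CC(Nc1c(cccc1)[N+]([O-])=O)=O)[c:10]1[n:12](-[c:16]2[cH:9]c(cc[c:17]2[CH3:15])Cl)[n:13]nn1`, case B. At both, a nitrogen of a five-membered ring is bonded to a carbon of a benzene ring. Each shows a rotation around the bond linking two aromatic rings, by way of the flat form. The five-membered ring of case A holds two nitrogens, that of case B four. Energies and structures were obtained with the neural network potential OrbMol v2. Four atoms flank each axis, and they set what must slide past what. Of the four atoms beside the axis of case A, C6 bears a methyl group, C5 bears a sulfur substituent, C1 bears a methyl group and C3 bears a hydrogen. Next to the axis of case B, N13 is bare, C10 bears a sulfur substituent, C9 bears a hydrogen and C17 bears a methyl group. Alike in the two are a sulfur substituent on the five-membered ring and, on the benzene ring, a methyl group opposite a hydrogen. The sulfur of case A ends at C5, while S11 of case B continues through a methylene group to an amide. The difference at the axis lies on the remaining flank of the five-membered ring, a carbon with its methyl group in case A and a lone ring nitrogen in case B. The pairing at the passage turns on this. At the top of the barrier C6 of case A faces C3 and C5 faces C1. In case A, then, sulfur passes a methyl group and methyl passes a hydrogen. In the flat form of case B C10 lines up with C9, and N13 with C17. In case B sulfur passes a hydrogen and the bare nitrogen passes a methyl group. Which passage asks the greater climb? The zero is the starting minimum, with gas-phase electronic energy. The first passage demands a climb of 34.1 kcal/mol to the saddle point for case A. A single starting conformer stands behind each barrier. The angle between the two ring planes of case A reads 9° at the top of the barrier, against about 85° in the starting form and about 80° in the final form. On the edge where C6 of case A faces C3, the closest contact at the top of the barrier is H8···H3 at 1.88 Å. The end of case A lies at 0.0 kcal/mol against the start, which counts as level. The second passage takes a barrier of 7.7 kcal/mol for case B. The angle between the two ring planes of case B is about 80° in the starting form, 2° at the top of the barrier and about 55° in the final form. The torsion C10-N12-C16-C17 of case B is 180° at the top of the barrier. Where C10 of case B passes C9, the nearest approach is S11···H9 at 2.31 Å. Where N13 of case B passes C17, the nearest approach is N13···H15 at 2.50 Å. End minus start of case B is 0.2 kcal/mol, too little to call one the lower. Case B passes over a barrier 26.4 kcal/mol lower than that of case A. That gap stands beside the two pairings at the sulfur edge, a methyl group in one molecule and a hydrogen in the other. The molecules differ in more than the groups beside the axis. Those remote parts are the benzoyl group on the further nitrogen of case A and, in case B, the amide with its nitrophenyl ring and the chlorine beyond C9. The potential imitates ωB97M-V in def2-TZVPD. Every energy and distance above belongs to that calculation alone. One transition state was computed for each molecule, and more may exist.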